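`N[CH:9]=[CH2:8].O=[C:5](NO)[CH2:4]O`

Four atoms make up the ring in which the bonds change at the saddle point: C9, C8, C5 and C4. What has to be known about them before any energy is worth asking for? The drawn structures say this. In `N[CH:9]=[CH2:8]` the atoms C9 and C8 share a double bond, and C9 bears the amino group. In `O=[C:5](NO)[CH2:4]O` the carbonyl carbon C5 is joined to the methylene carbon C4, which carries a hydroxyl group. In the product `N[CH:9]([CH2:8][C:5](=O)NO)[CH2:4]O` the two carbons of the former alkene stand between C4 and C5. The bond C9-C4 forms and the bond C8-C5 forms. The bond C4-C5 breaks, and C9-C8 drops to a single bond.

How high is the saddle point of such an exchange, and what is the height counted from? A convention comes before any answer: what follows is electronic energy at B3LYP-D3(BJ)/def2-SVP in the gas phase wherever nothing else is named, with each barrier counted from the separated molecules. The saddle point and the minima on both sides were optimised at B3LYP-D3(BJ)/def2-SVP, and there the search ends with a barrier in electronic energy above the separated molecules at B3LYP-D3(BJ)/def2-SVP in the gas phase that comes to 56.1 kcal/mol.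

Is that figure tied to the level that found the structures? A sceptic wants the same structures evaluated again. Take away the added correction term in the name and keep everything else, and the single points yield a barrier in electronic energy above the separated molecules at B3LYP/def2-SVP//B3LYP-D3(BJ)/def2-SVP in the gas phase that comes to 63.0 kcal/mol. By how much do the two differ, and in which direction? The calculation's answer is that in electronic energy in the gas phase, the change from B3LYP-D3(BJ)/def2-SVP to B3LYP/def2-SVP//B3LYP-D3(BJ)/def2-SVP raises the barrier, counted from the separated molecules, by 6.8 kcal/mol.

What does a level with another name in both of its parts say? Its single points arrive at a barrier in electronic energy above the separated molecules at ωB97M-V/def2-TZVP//B3LYP-D3(BJ)/def2-SVP in the gas phase that comes to 58.2 kcal/mol. Against the level of the geometry, in electronic energy in the gas phase, the change from B3LYP-D3(BJ)/def2-SVP to ωB97M-V/def2-TZVP//B3LYP-D3(BJ)/def2-SVP raises the barrier, counted from the separated molecules, by 2.0 kcal/mol.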